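`CC[N-:1]/[N+:2](C)=[N:5]/C.FC(F)(F)[C:3]#[CH:9]>>CC[N:1]1[N:2](C)[N:5](C)[C:3](C(F)(F)F)=[CH:9]1`

`CC[N-:1]/[N+:2](C)=[N:5]/C.CS[C:3]#[CH:9]>>CC[N:1]1[N:2](C)[N:5](C)[C:3](SC)=[CH:9]1`

As drawn, from left to right, either reaction is a 1,3-dipolar cycloaddition of an azimine to an alkyne.

A single group separates the two reactions: the alkyne carbon C3 bears a trifluoromethyl group in the trifluoromethyl member and a methylthio group, attached through sulfur, in the methylthio member. The changed group sits directly on C3, an atom that gains a bond. The alkyne is terminal in both members, with C9 bearing a hydrogen and joined to C3 by a triple bond. The azimine partner is identical in both members and is a chain of three nitrogen atoms. N1 carries an ethyl group and the formal negative charge. The middle atom N2 carries a methyl group and the formal positive charge. N5 carries a methyl group and is joined to N2 by a double bond. Two bonds form, N5-C3 and N1-C9, and none breaks. C3-C9 drops to a double bond, and N5-N2 drops to a single bond. Each product is a neutral ring of five atoms, made up of N1, N2, N5, C3 and C9. The ethyl group stays on N1, the methyl groups stay on N2 and N5, and the changed group stays on C3.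

Gaps of 1.0 kcal/mol or less are left uncalled; the energies at both levels rest on the geometries optimised at B3LYP-D3(BJ)/def2-SVP; every barrier below is an electronic energy in the gas phase; a barrier means, for both members, the height above the separated molecules. At B3LYP/def2-SVP the barrier is 22.2 kcal/mol for the trifluoromethyl member and 26.7 kcal/mol for the methylthio member: the trifluoromethyl member has the lower barrier, by 4.5 kcal/mol. At B3LYP-D3(BJ)/def2-SVP one finds a barrier of 14.0 kcal/mol for the trifluoromethyl member and of 18.2 kcal/mol for the methylthio member; the gap is 4.2 kcal/mol, and the lower barrier is the trifluoromethyl member's. The trifluoromethyl member's barrier moves by -8.2 kcal/mol from B3LYP/def2-SVP to B3LYP-D3(BJ)/def2-SVP, the methylthio member's by -8.5 kcal/mol; the gap, the methylthio member's barrier less the trifluoromethyl member's, goes from +4.5 kcal/mol to +4.2 kcal/mol: a move of 0.3 kcal/mol. For the 354 pairs counted in this class, which 297 reactions make up, a barrier's move has a median size of 8.6 kcal/mol, a gap's move one of 0.4 kcal/mol, and eight of ten gaps move by no more than 0.8 kcal/mol; of the 214 pairs with a called gap at B3LYP/def2-SVP the order is the same at B3LYP-D3(BJ)/def2-SVP for 196, the other way round for 2 and too close to call for 16; the class's count takes in this pair too. As for a further pair of this class, what the gap is at B3LYP/def2-SVP serves as the estimate at B3LYP-D3(BJ)/def2-SVP, and eight of ten stay within 0.8 kcal/mol of that; against a gap's 0.4 kcal/mol, a barrier's own median move is 8.6 kcal/mol: twice as much or more; these numbers are on the change of level alone, not on how true either level is. This pair's gap moves by 0.3 kcal/mol, within the allowance of 0.8 kcal/mol; and the order stands: the lower barrier is the trifluoromethyl member's at B3LYP/def2-SVP and at B3LYP-D3(BJ)/def2-SVP.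

How often such an estimate holds was counted on some computed cases of the class; for further cases it may hold less often.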